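`C[S@:8]([CH2:9][C:6](Cl)=[CH2:2])=[N:1]C(=O)c1ccc(C#N)cc1`

Let us start with what sits where. Sulfur S8 carries a methyl group and a methylene carbon, C9, and it is doubly bonded to N1. N1 bears an aroyl group whose ring has a cyano group para to the carbonyl. Beside C9 stands C6, which holds a chlorine and is doubly bonded to the terminal methylene C2. Here is the whole step on the board: `C[S@:8]([CH2:9][C:6](Cl)=[CH2:2])=[N:1]C(=O)c1ccc(C#N)cc1>>C[S:8][N:1](C(=O)c1ccc(C#N)cc1)[CH2:2][C:6](Cl)=[CH2:9]`.

As drawn, from left to right, this step is a [2,3] rearrangement of an allyl sulfilimine to an N-allyl sulfenamide.

Reading across the arrow, C2-N1 forms and C9-S8 breaks. C2-C6 and N1-S8 each drop to a single bond and C6-C9 rises to a double bond. The methyl group stays on S8, the aroyl group stays on N1 and the chlorine stays on C6.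

What would a forecaster make of this from the structures alone? The forecaster pictured the nitrogen lone pair attacking C2 while the bond to C9 loosened. It reasoned that bond making and bond breaking would be well synchronized. It expected the aroyl group to draw electron density from nitrogen and slow the attack on C2 somewhat. The chlorine on C6 should have a small effect on the barrier. The forecaster reasoned that the step would trade a weak sulfur-carbon bond for a strong carbon-nitrogen bond. It expected that exchange to be clearly downhill, tempered by the acyl stabilization of the reactant.

Now we come to the height of the barrier. What follows is electronic energy at ωB97M-V/def2-TZVP on geometries from B3LYP-D3(BJ)/def2-SVP in the gas phase, with each barrier counted from the reactant at its lowest located minimum, wherever nothing else is named. The calculation finds a barrier that comes to 26.8 kcal/mol in electronic energy above the reactant at its lowest located minimum at ωB97M-V/def2-TZVP//B3LYP-D3(BJ)/def2-SVP in the gas phase. The blind forecast of 17.0 kcal/mol for the barrier in electronic energy above the reactant at its lowest located minimum at ωB97M-V/def2-TZVP//B3LYP-D3(BJ)/def2-SVP in the gas phase turned out 9.8 kcal/mol too low.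

What happens to that figure as we change the kind of energy? Zero-point energy is the energy of vibration that every structure keeps even at absolute zero. With that term in place we arrive at a barrier that comes to 25.8 kcal/mol in electronic energy with zero-point energy above the reactant at its lowest located minimum at ωB97M-V/def2-TZVP//B3LYP-D3(BJ)/def2-SVP in the gas phase. Next comes a barrier that comes to 25.6 kcal/mol in enthalpy above the reactant at its lowest located minimum at ωB97M-V/def2-TZVP//B3LYP-D3(BJ)/def2-SVP in the gas phase. Free energy brings us to a barrier that comes to 26.6 kcal/mol in free energy (harmonic, 1 atm) above the reactant at its lowest located minimum at ωB97M-V/def2-TZVP//B3LYP-D3(BJ)/def2-SVP in the gas phase. The treatment of the low modes brings a barrier that comes to 26.3 kcal/mol in free energy (low modes after Grimme, 1 atm) above the reactant at its lowest located minimum at ωB97M-V/def2-TZVP//B3LYP-D3(BJ)/def2-SVP in the gas phase. Going over to the other standard state gives a barrier that comes to 26.6 kcal/mol in free energy (harmonic, 1 M) above the reactant at its lowest located minimum at ωB97M-V/def2-TZVP//B3LYP-D3(BJ)/def2-SVP in the gas phase. With both choices made we have a barrier that comes to 26.3 kcal/mol in free energy (low modes after Grimme, 1 M) above the reactant at its lowest located minimum at ωB97M-V/def2-TZVP//B3LYP-D3(BJ)/def2-SVP in the gas phase.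

Now the level of theory. Keeping the structures of the saddle point and of the minima on both sides as B3LYP-D3(BJ)/def2-SVP gave them, the barrier in electronic energy above the reactant at its lowest located minimum in the gas phase is 15.1 kcal/mol at B3LYP-D3(BJ)/def2-SVP, 16.1 kcal/mol at B3LYP-D3(BJ)/6-31G(d), 25.6 kcal/mol at M06-2X/def2-TZVP, 22.8 kcal/mol at ωB97X-D/6-311+G(d,p) and 26.8 kcal/mol at ωB97M-V/def2-TZVP. We take the shifts in turn. Set against B3LYP-D3(BJ)/def2-SVP, M06-2X/def2-TZVP//B3LYP-D3(BJ)/def2-SVP raises the barrier, counted from the reactant at its lowest located minimum, by 10.5 kcal/mol; both barriers are in electronic energy in the gas phase. Likewise, set against B3LYP-D3(BJ)/def2-SVP, ωB97X-D/6-311+G(d,p)//B3LYP-D3(BJ)/def2-SVP raises the barrier, counted from the reactant at its lowest located minimum, by 7.7 kcal/mol; both barriers are in electronic energy in the gas phase.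

Where does the step lead? The path delivers a reaction energy that comes to -18.9 kcal/mol in electronic energy between the minima at the two ends of the path at ωB97M-V/def2-TZVP//B3LYP-D3(BJ)/def2-SVP in the gas phase. We also note a reaction energy that comes to -24.7 kcal/mol in electronic energy between the minima at the two ends of the path at B3LYP-D3(BJ)/def2-SVP in the gas phase. The calculation also shows a reaction energy that comes to -15.4 kcal/mol in electronic energy between the reactant and the product, each at its lowest located minimum at ωB97M-V/def2-TZVP//B3LYP-D3(BJ)/def2-SVP in the gas phase. The blind forecast of -22.0 kcal/mol for the reaction energy in electronic energy between the reactant and the product, each at its lowest located minimum at ωB97M-V/def2-TZVP//B3LYP-D3(BJ)/def2-SVP in the gas phase turned out 6.6 kcal/mol too low.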